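Two bonds have to change in `CC(C)C[C:4](=O)[O:7]/[C:2](C)=[N:1]/C>>CC(C)C[C:4](=O)[N:1](C)[C:2](C)=[O:7]`: N1-C4 has to be made and O7-C4 has to be broken.

The step drawn here, read from left to right, is a Mumm rearrangement.

What is the starting molecule? It is an open chain in which O7 bridges two carbons. On one side stands C4, a carbonyl carbon that also carries an isobutyl group. On the other stands C2, which carries a methyl group and is double-bonded to N1. N1 carries a methyl group of its own.

How are the two atoms of the new bond placed in the reactant? N1 and C4 are unbonded, and the chain between them runs through two atoms, O7 and C2.

What happens to the other bonds at C2? C2-N1 drops to a single bond, and C2-O7 rises to a double bond.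

What is new in the product? It is an imide: N1 bears two carbonyl carbons, C2 and C4, and O7 is now the carbonyl oxygen of C2.

Both barriers count from the reactant at its lowest located minimum, at B3LYP-D3(BJ)/def2-SVP in the gas phase, with geometries and harmonic frequencies of that level; in this class one molecule passes through the saddle point. The energy that vibrations keep at absolute zero, the zero-point energy, differs between starting point and saddle point: that difference is added to the electronic barrier. This step's barrier goes from 18.7 kcal/mol in electronic energy to 17.6 kcal/mol with zero-point energy: by -1.1 kcal/mol. Over 155 counted steps of the class: a median correction of -0.8 kcal/mol, -1.1 kcal/mol to -0.6 kcal/mol for four in five; this step's correction lies at the lower end of that range. For a further step of the class: its electronic barrier less 0.8 kcal/mol, margin 0.3 kcal/mol: enough in at least four of five counted steps. For this step the median correction gives 17.9 kcal/mol, the computed barrier 17.6 kcal/mol: a gap of 0.3 kcal/mol, inside the margin.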